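`C[C:2]#[N+:8][O-:9].C[C:1](c1ncco1)=[S:3]`

You have a methyl group on C2, and a methyl group and an oxazole ring on C1: read them off the step as drawn, `C[C:2]#[N+:8][O-:9].C[C:1](c1ncco1)=[S:3]>>C[C:2]1=[N:8][O:9][C@:1](C)(c2ncco2)[S:3]1`. As drawn, from left to right, this step is a 1,3-dipolar cycloaddition of a nitrile oxide to a thiocarbonyl group. What is each molecule? The nitrile oxide `C[C:2]#[N+:8][O-:9]` has C2, N8 and O9 in a row: C2 is triple-bonded to N8, N8 bears a formal positive charge, and O9, singly bonded to N8, bears a formal negative charge. The thiocarbonyl partner `C[C:1](=[S:3])c1ncco1` has C1 double-bonded to S3, and the oxazole ring is joined to C1 through its carbon between the ring nitrogen and the ring oxygen. And the right side? The product `C[C:2]1=[N:8][O:9][C@:1](C)(c2ncco2)[S:3]1` is one molecule, with a five-membered ring made of C2, N8, O9, C1 and S3. Which bonds are new? Two bonds form, C2-S3 and O9-C1. Which are gone? No pair of bonded atoms comes apart as drawn. S3-C1 drops to a single bond, C2-N8 is drawn as a double bond in the product, and the formal charges on N8 and O9 are gone. C1 ends up with four different neighbours, the methyl group, the oxazole ring, O9 and S3, and it is drawn as a stereocentre. The energies are electronic, in the gas phase; reaction energies are differences between the separate, relaxed molecules of the two sides; the two levels differ in how the energy is computed, not in the structures: the geometries are those of B3LYP-D3(BJ)/def2-SVP. The reaction energy of this step is -28.4 kcal/mol at B3LYP/def2-SVP, -35.2 kcal/mol at B3LYP-D3(BJ)/def2-SVP, a shift of -6.8 kcal/mol. For this class (71 counted steps), the shift has its median at -6.8 kcal/mol; -7.9 kcal/mol to -5.3 kcal/mol holds eight of ten; among those counted, this step lies inside that span. As to a further step of the class, take 6.8 kcal/mol off the value at B3LYP/def2-SVP, and the result estimates that step's reaction energy at B3LYP-D3(BJ)/def2-SVP, allowing 1.5 kcal/mol, as far as that span reaches from the median; such a margin covers the move from one level to the other and says nothing of the error left at the second. On this step -28.4 kcal/mol less 6.8 kcal/mol gives -35.2 kcal/mol, which is the value computed at B3LYP-D3(BJ)/def2-SVP to the tenth. This step's reaction energy is better taken from ωB97M-V/def2-TZVP, which on the same geometries gives -44.0 kcal/mol.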